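A: Take the bonds in this step: `c1(N(C[CH:7]=[CH2:9])C(=O)c2cc(ccc2)NC(=O)c2ccco2)[c:3]c(C(=O)O)ccc1C>>c12N(C(=O)c3cccc(NC(c4occc4)=O)c3)C[CH:7][CH2:9][c:3]2c(ccc1C)C(=O)O`. One bond forms, C9-C3, and none breaks as drawn. C9-C7, drawn double in the reactant, becomes single.

B: What sits on the reacting atoms?

A: C3 is the ring carbon that carries the radical. One neighbour bears the carboxylic acid group, the other bears the nitrogen. C9 is the terminal methylene of the allyl group. C7 is its inner carbon, joined through a methylene to that same nitrogen, which also carries an acyl group.

B: And in the product?

A: C9 is a ring methylene bonded to C3, and C7 carries the radical.

B: Give the step its class.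

A: Read left to right, the step is a six-membered ring closure by an aryl radical onto an allyl group.

B: Then the open questions. How far apart are C9 and C3 at the transition state, and what length does C9-C7 have in that structure?

A: The computed saddle point shows C9-C3 at 2.38 Å in the transition structure, along with C9-C7 measuring 1.34 Å in the transition state.

B: What stands beside those lengths?

A: In the drawn alkene we have C9-C7 measuring 1.32 Å at the start of the path. Then come C9-C7 measuring 1.49 Å at the path's product end and C9-C3 measuring 1.51 Å in the path's last minimum.

B: Now the energies. For these, the zero is the minimum at the start of the path, with gas-phase free energy (298 K and 1 atm, Grimme's treatment of low modes).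

A: OrbMol v2 (a neural network potential) supplied the energies and structures.

B: How high is the climb to that saddle point?

A: The calculation puts the step at a barrier of 3.3 kcal/mol. The barrier belongs to one initial conformer.

B: And where does the step finish?

A: The ring-closed radical lies at a -37.1 kcal/mol reaction energy, from one end of the path to the other. The potential approximates ωB97M-V in def2-TZVPD.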